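Which groups sit on the reacting atoms can be read off the drawing: `C[N+:1](=[CH2:7])[CH-:6]/[CH:8]=[C:2](/C(F)F)[CH3:10]>>C[N:1]([CH3:7])/[CH:6]=[CH:8]\[C:2](C(F)F)=[CH2:10]`.

The step drawn here, read from left to right, is a [1,6] shift of hydrogen from a methyl group, cis to the dipole on the far carbon of the vinyl group, to the methylene end of a vinyl azomethine ylide, giving an N-methyl-1-aminodiene.

What stands at the carbon that bears H10 in the reactant `[CH2:7]=[N+:1](C)[CH-:6]/[CH:8]=[C:2](\[CH3:10])C(F)F`? C10 is the carbon of a methyl group, with H10 among its three hydrogens. It is bonded to C2, which also bears the difluoromethyl group and is double-bonded to C8.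

What stands at the other reacting carbon? C7 is a methylene carbon double-bonded to N1. N1 carries a formal positive charge and a methyl group, and its third neighbour is C6, a carbon with one hydrogen and a formal negative charge. The chain C7, N1, C6, C8, C2, C10 joins the two reacting carbons.

Which bonds to hydrogen change? The H10-C10 bond breaks and the H10-C7 bond forms.

What is new in the product `[CH2:10]=[C:2](/[CH:8]=[CH:6]\[N:1](C)[CH3:7])C(F)F`? N1 and C6 carry no formal charge. N1-C7 drops to a single bond, and N1 now bears two methyl groups. C10-C2 rises to a double bond, and C10 now bears two hydrogens. C8-C6 rises to a double bond, and C2-C8 drops to a single bond.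

The class here is one where one molecule passes through the saddle point; the barriers stand above the reactant at its lowest located minimum, and B3LYP-D3(BJ)/def2-SVP, gas phase, supplied energies, geometries and harmonic frequencies.

The zero-point energy is the vibrational energy left at absolute zero; the saddle point's share less the starting point's is added to the electronic barrier.

With zero-point energy the barrier of this step reads 5.3 kcal/mol, in electronic energy 7.0 kcal/mol: they differ by the correction, -1.7 kcal/mol.

-1.6 kcal/mol is the median correction over 127 of the class's steps, and -2.1 kcal/mol to -1.2 kcal/mol holds four in five of them; the step told here lies inside that range.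

For a further step of the class: its electronic barrier less 1.6 kcal/mol, margin 0.5 kcal/mol: enough in at least four of five counted steps.

Checked on this step itself: 5.4 kcal/mol from the rule, 5.3 kcal/mol from the calculation, a distance of 0.1 kcal/mol, inside the margin.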